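The bonds to make and break come straight off the drawing: `C[C:4]([CH:2]=[CH2:3])=[CH2:9].Fc1ccc(C[CH:1]=[O:6])cc1>>C[C:4]1=[CH:2][CH2:3][O:6][C@@H:1](Cc2ccc(F)cc2)[CH2:9]1`. Two bonds form, C9-C1 and C3-O6. C1-O6 drops to a single bond. C9-C4 and C2-C3 each drop to a single bond as well, and C4-C2 rises to a double bond. The product carries a six-membered ring made of C1, O6, C3, C2, C4 and C9, with the methyl group on C4 and the fluorobenzyl group on C1.

The step drawn here, read from left to right, is a hetero-Diels-Alder reaction of a diene with a heterodienophile.

The saddle point is endo, with the reacting atoms in a ring of six atoms. That saddle point and the minima on both sides were optimised at B3LYP-D3(BJ)/def2-SVP, and every other level named here is a single point on those geometries. A barrier I read in a paper comes with a level attached, and this one saddle point lets me see what that attachment is worth. So I have three plain questions. How high is the barrier? How much energy lies between the two ends of the step? How far do those two numbers differ from one level to the next?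

The setting, unless another is named: electronic energy, B3LYP-D3(BJ)/def2-SVP, the gas phase, with a barrier measured from the separated molecules.

The starting number for this step is a barrier that comes to 18.7 kcal/mol above the separated molecules, in electronic energy at B3LYP-D3(BJ)/def2-SVP in the gas phase. The step as a whole comes with a reaction energy of -29.3 kcal/mol between the separate, relaxed molecules of the two sides, in electronic energy at B3LYP-D3(BJ)/def2-SVP in the gas phase.

The first single point uses B3LYP/6-31G(d). On the optimised structures the calculation finds a barrier that comes to 25.9 kcal/mol above the separated molecules, in electronic energy at B3LYP/6-31G(d)//B3LYP-D3(BJ)/def2-SVP in the gas phase. The two ends of the step stand at a reaction energy of -23.0 kcal/mol between the separate, relaxed molecules of the two sides, in electronic energy at B3LYP/6-31G(d)//B3LYP-D3(BJ)/def2-SVP in the gas phase. As for the shift, from B3LYP-D3(BJ)/def2-SVP to B3LYP/6-31G(d)//B3LYP-D3(BJ)/def2-SVP the barrier, counted from the separated molecules, rises by 7.2 kcal/mol; both barriers are in electronic energy in the gas phase.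

Next comes M06-2X/6-31G(d), which keeps the basis set of the previous level and brings in a different functional. This single point gives a barrier that comes to 20.9 kcal/mol above the separated molecules, in electronic energy at M06-2X/6-31G(d)//B3LYP-D3(BJ)/def2-SVP in the gas phase. For the step from end to end it gives a reaction energy of -35.2 kcal/mol between the separate, relaxed molecules of the two sides, in electronic energy at M06-2X/6-31G(d)//B3LYP-D3(BJ)/def2-SVP in the gas phase. Counted against the starting number, from B3LYP-D3(BJ)/def2-SVP to M06-2X/6-31G(d)//B3LYP-D3(BJ)/def2-SVP the barrier, counted from the separated molecules, rises by 2.2 kcal/mol; both barriers are in electronic energy in the gas phase.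

Then the basis set changes while the functional stays, and we arrive at M06-2X/def2-TZVP. Here the step shows a barrier that comes to 24.9 kcal/mol above the separated molecules, in electronic energy at M06-2X/def2-TZVP//B3LYP-D3(BJ)/def2-SVP in the gas phase. Its two ends are separated by a reaction energy of -29.3 kcal/mol between the separate, relaxed molecules of the two sides, in electronic energy at M06-2X/def2-TZVP//B3LYP-D3(BJ)/def2-SVP in the gas phase. Written as a shift, from B3LYP-D3(BJ)/def2-SVP to M06-2X/def2-TZVP//B3LYP-D3(BJ)/def2-SVP the barrier, counted from the separated molecules, rises by 6.2 kcal/mol; both barriers are in electronic energy in the gas phase.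

One single point remains. The saddle point now stands at a barrier that comes to 21.9 kcal/mol above the separated molecules, in electronic energy at ωB97X-D/def2-SVP//B3LYP-D3(BJ)/def2-SVP in the gas phase. The step overall carries a reaction energy of -34.9 kcal/mol between the separate, relaxed molecules of the two sides, in electronic energy at ωB97X-D/def2-SVP//B3LYP-D3(BJ)/def2-SVP in the gas phase. For this final pair, from B3LYP-D3(BJ)/def2-SVP to ωB97X-D/def2-SVP//B3LYP-D3(BJ)/def2-SVP the barrier, counted from the separated molecules, rises by 3.2 kcal/mol; both barriers are in electronic energy in the gas phase.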